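I start at the reactant end. Two separate molecules, every bond as drawn. The step I have to follow is `C1COC([C:3]#[N+:2][S-:8])O1.COC(=O)[C:1]#[N:6]>>COC(=O)[c:1]1[s:8][n:2][c:3](C2OCCO2)[n:6]1`.

I read the left partner. It holds a five-membered ring with two oxygen atoms. That ring hangs on C3. C3 is triple-bonded to N2. N2 bears the formal plus charge. S8 is bonded to N2 and bears the formal minus charge. So the chain C3, N2, S8 is a three-atom unit with both formal charges in it. Now the right partner. It is a methyl ester, and the ester carbon is joined to C1. C1 is triple-bonded to N6. That is the cyano group. The step drawn here, read from left to right, is a 1,3-dipolar cycloaddition of a nitrile sulfide to a cyano group.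

Now the drawn product. I check what has to happen. N6 has to meet C3. S8 has to meet C1. Two bonds form: C3-N6 and S8-C1. The product as drawn holds a new five-membered ring. I walk round it: C1, S8, N2, C3, N6, and back to C1. The ester group stays on C1. The ring with two oxygen atoms stays on C3. S8 stays on N2. C3-N2 and N6-C1 are triple bonds on the left and ring bonds on the right. The product as drawn carries no formal charges.

That is my map of the atoms. Terms come next. The level is B3LYP-D3(BJ)/def2-SVP in the gas phase, the energies are given in electronic energy and a barrier is counted from the complex of the two partners, unless something else is named. Charges are IAO charges and bond orders are Wiberg bond orders in the IAO basis.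

Now the path itself. The path has a single stage. I watch two pairs of atoms along it: C3 with N6, and S8 with C1. At 2% of the stretch of the path in which the bonds change, the electronic energy at B3LYP-D3(BJ)/def2-SVP in the gas phase is 5.1 kcal/mol above the complex of the two partners, with C3-N6 at 2.51 Å (bond order 0.06), S8-C1 at 2.94 Å (0.07).

How high is the barrier? The climb comes out as a 9.3 kcal/mol barrier above the complex of the two partners, in electronic energy at B3LYP-D3(BJ)/def2-SVP in the gas phase. Beside it stands an 11.3 kcal/mol barrier above the complex of the two partners, in electronic energy at ωB97M-V/def2-TZVP//B3LYP-D3(BJ)/def2-SVP in the gas phase.

Where does the transition state lie on the stretch? 33% of the stretch of the path in which the bonds change lies before the transition state.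

How far have the bond changes come there? Judged by how far the bond changes have come at the transition state, 22% on average (under 40% early, over 60% late), the transition state is early; the per cent of the stretch says where it lies on the way, which is another measure.

I go on to C3 and N6 once more, and to S8 and C1. At 49% of the stretch of the path in which the bonds change, the electronic energy at B3LYP-D3(BJ)/def2-SVP in the gas phase is 5.7 kcal/mol above the complex of the two partners, with C3-N6 at 1.86 Å (bond order 0.54), S8-C1 at 2.47 Å (0.42).

The path goes on beyond the point at 49% of that stretch: the energy there is still 55.9 kcal/mol above the minimum at the product end of the path. For the whole step the calculation gives a -50.2 kcal/mol reaction energy between the minima at the two ends of the path, in electronic energy at B3LYP-D3(BJ)/def2-SVP in the gas phase.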